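In `[H]/[O+:1]=[C-:4]/[C:2](C)(O)/[C:9](N)=C/C>>C/C=[C:9](N)/[C:4]([OH:1])=[C:2](\C)O` you have to make C4-C9 and break C2-C9. A carbon-carbon bond forms, a carbon-carbon bond breaks, a carbon-carbon single bond becomes a double bond and a carbon-oxygen double bond becomes a single bond: this pattern the step shares with the other members of its class, steps that start from one molecule, all from a public data set, all recomputed alike. The class takes in which changing bonds share an atom and leaves out all else in a structure; in size the members go up to 10 non-hydrogen atoms. What is the reactant? It is an open chain, with no ring as drawn. At one end, O1 carries a hydrogen and a formal positive charge, and a double bond joins it to C4, which carries the formal negative charge. What else is bonded to C4? C2, a saturated carbon with four neighbours: C4, C9, a methyl group and a hydroxyl group. And C9? It bears an amino group and stands in a carbon-carbon double bond whose other carbon carries a methyl group. Which atom changes partners? C9, which moves from C2 to C4. At the saddle point C2, C4 and C9 form a ring of three, and O1 lies outside it. In the same step C4-O1 drops to a single bond and C4-C2 rises to a double bond. What is new in the product, `C/C=[C:9](N)/[C:4]([OH:1])=[C:2](\C)O`? C4 now bears a hydroxyl group and C9, and the new double bond joins it to C2, which bears a methyl group and a hydroxyl group. The formal charges are gone, and you have a neutral chain with two carbon-carbon double bonds linked through C4-C9. Electronic energies in the gas phase, barriers from the minimum at the reactant end of the path; both levels on geometries from B3LYP-D3(BJ)/def2-SVP. +1.8 kcal/mol: by so much this step's barrier moves from M06-2X/def2-TZVP, 16.0 kcal/mol, to ωB97M-V/def2-TZVP, 17.8 kcal/mol. The class's own record, 62 steps computed alike: a median move of +1.8 kcal/mol, eight of ten from +1.2 kcal/mol to +3.1 kcal/mol: this step lies inside that span. The barrier at ωB97M-V/def2-TZVP of a next step computed alike is estimated by its barrier at M06-2X/def2-TZVP with the class's median added, give or take 1.3 kcal/mol: of the steps counted, eight of ten or more bear that out. Two distances for this step: 1.8 kcal/mol between its barriers at M06-2X/def2-TZVP and at ωB97M-V/def2-TZVP as they stand, 0.0 kcal/mol once the median is added (17.8 kcal/mol): the latter is within the allowance. The 62 steps counted include this step.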